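In `CN[C@@H:9](CO)[C:7]#[N:4]>>CN[C@@H:9](CO)[N+:4]#[C-:7]`, C9-N4 forms and C9-C7 breaks. A carbon-nitrogen bond forms and a carbon-carbon bond breaks: this pattern the step shares with the other members of its class, steps that start from one molecule, all from two public data sets, all recomputed at one level. Of a structure only the changing bonds, and which of them have an atom in common, decide on membership; 10 non-hydrogen atoms is the largest member's size.

What is the starting molecule? It is an open-chain nitrile with one stereocentre, C9. C9 carries a hydrogen, a methylamino group, a hydroxymethyl group and the cyano group, whose carbon is C7 and whose nitrogen is N4. The methylamino nitrogen carries a methyl group and a hydrogen, and the hydroxymethyl carbon carries the hydroxyl oxygen. C7 and N4 share a triple bond. C7 has C9 as its one further partner, and N4 has none. No atom of the reactant bears a formal charge.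

Which atoms take part? Three: C9, C7 and N4. C9 is a saturated carbon, and it is the atom that changes partner. The unit of C7 and N4 is bonded to C9 through its carbon in the reactant and through its nitrogen in the product. Reactant and product are isomers, with the same atoms in both.

What is new in the product? With C9-N4 as the new bond, the molecule is an isocyanide: N4 now bears C9 and a formal positive charge, and C7, bonded to N4 alone, bears a formal negative charge.

B3LYP-D3(BJ)/def2-SVP for energies, geometries and harmonic frequencies alike, an ideal gas at 298.15 K and 1 atm; in this class one molecule passes through the saddle point, and barriers count from the minimum at the reactant end of the path. Zero-point energy, thermal enthalpy and entropy all change on the way up; the first two changes, and minus the temperature times the third, make the electronic barrier a free energy of activation. For this step the calculation gives 48.9 kcal/mol in electronic energy and 46.4 kcal/mol in free energy: its correction is -2.5 kcal/mol. -0.9 kcal/mol is the entropy term by itself: translation and nearly all rotation of the single molecule carry through to the saddle point unchanged. In the 250 steps counted for this class the median correction is -2.0 kcal/mol, four in five from -3.3 kcal/mol to -1.3 kcal/mol; this step's correction lies inside that range. A margin of 1.3 kcal/mol around the electronic barrier less 2.0 kcal/mol took in at least four in five of these steps: keep it for a further step. Checked on this step itself: 46.9 kcal/mol from the rule, 46.4 kcal/mol from the calculation, a distance of 0.5 kcal/mol, inside the margin.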